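The bonds to account for in `[CH:4]#[CH:3].COC(=O)C[S:6][OH:5]>>COC(=O)C[S@:6]([CH:3]=[CH2:4])=[O:5]`: C4-H5 forms, C3-S6 forms, O5-H5 breaks. That is two bonds made and one broken. I read the atoms one by one. C3 and C4 are the two alkyne carbons, and O5 carries H5 on the sulfur. H5 has to leave O5 and end on C4, while S6 takes C3. C4-C3 is drawn triple on the left and double on the right. The sulfur-oxygen bond is drawn single on the left and double on the right. The ester side chain stays on S6 throughout.

The step drawn here, read from left to right, is a syn addition of a sulfenic acid to an alkyne over five centres, giving the vinyl sulfoxide.

The saddle point and the minima on both sides were optimised at B3LYP-D3(BJ)/def2-SVP. Every other level is a single point on those geometries. How high is the barrier? How far does the number differ from level to level? Here the level is B3LYP-D3(BJ)/def2-SVP in the gas phase, energies are told in electronic energy and a barrier is measured from the separated molecules, save where something else is named.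

I take the shifts one at a time, from the geometry's own level to each other level. I begin with the same functional on another basis set. With B3LYP-D3(BJ)/def2-SVP as the reference, B3LYP-D3(BJ)/6-31G(d)//B3LYP-D3(BJ)/def2-SVP moves the barrier, counted from the separated molecules, by no more than 0.5 kcal/mol, in electronic energy in the gas phase: the two values count as about the same. Next I keep that basis set and take another functional. With B3LYP-D3(BJ)/def2-SVP as the reference, M06-2X/6-31G(d)//B3LYP-D3(BJ)/def2-SVP gives a barrier, counted from the separated molecules, that is 5.8 kcal/mol higher, in electronic energy in the gas phase. Now comes another functional again, with another basis set. With B3LYP-D3(BJ)/def2-SVP as the reference, PBE0-D3(BJ)/def2-TZVP//B3LYP-D3(BJ)/def2-SVP gives a barrier, counted from the separated molecules, that is 2.5 kcal/mol lower, in electronic energy in the gas phase. The remaining level returns to the basis set of the geometry's own level, with one more functional. With B3LYP-D3(BJ)/def2-SVP as the reference, ωB97X-D/def2-SVP//B3LYP-D3(BJ)/def2-SVP gives a barrier, counted from the separated molecules, that is 5.3 kcal/mol higher, in electronic energy in the gas phase.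

Now the barriers themselves, in the same order. I begin at the level of the geometry, where the saddle point carries a 10.2 kcal/mol barrier above the separated molecules, in electronic energy at B3LYP-D3(BJ)/def2-SVP in the gas phase. The first single point gives me a 9.7 kcal/mol barrier above the separated molecules, in electronic energy at B3LYP-D3(BJ)/6-31G(d)//B3LYP-D3(BJ)/def2-SVP in the gas phase. The second one returns a 16.0 kcal/mol barrier above the separated molecules, in electronic energy at M06-2X/6-31G(d)//B3LYP-D3(BJ)/def2-SVP in the gas phase. I write down a 7.7 kcal/mol barrier above the separated molecules, in electronic energy at PBE0-D3(BJ)/def2-TZVP//B3LYP-D3(BJ)/def2-SVP in the gas phase for the third. The fourth leaves me with a 15.5 kcal/mol barrier above the separated molecules, in electronic energy at ωB97X-D/def2-SVP//B3LYP-D3(BJ)/def2-SVP in the gas phase.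

One question remains. Where does the vinyl sulfoxide lie against the two starting molecules? I walk through the same levels once more. The calculation starts me with a -25.2 kcal/mol reaction energy between the separate, relaxed molecules of the two sides, in electronic energy at B3LYP-D3(BJ)/def2-SVP in the gas phase. Then comes a -30.8 kcal/mol reaction energy between the separate, relaxed molecules of the two sides, in electronic energy at B3LYP-D3(BJ)/6-31G(d)//B3LYP-D3(BJ)/def2-SVP in the gas phase. I note a -24.1 kcal/mol reaction energy between the separate, relaxed molecules of the two sides, in electronic energy at M06-2X/6-31G(d)//B3LYP-D3(BJ)/def2-SVP in the gas phase beside it. The next entry is a -36.4 kcal/mol reaction energy between the separate, relaxed molecules of the two sides, in electronic energy at PBE0-D3(BJ)/def2-TZVP//B3LYP-D3(BJ)/def2-SVP in the gas phase. I close the walk with a -23.6 kcal/mol reaction energy between the separate, relaxed molecules of the two sides, in electronic energy at ωB97X-D/def2-SVP//B3LYP-D3(BJ)/def2-SVP in the gas phase. Outside that comparison, ωB97M-V/def2-TZVP, which benchmarks usually find more accurate, gives this step a barrier of 16.0 kcal/mol and a reaction energy of -28.7 kcal/mol on the same geometries.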